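Let us start with what is drawn. The reactant is `[H]/[N:3]=[C:8](/N)[CH2:4][N:5](N)[NH2:7]`. C8 is an amidine carbon: it carries an amino group, the imine nitrogen N3 with its own hydrogen, and the methylene carbon C4. C4 is joined to N5, and N5 bears two amino groups. One of these is N7, the nitrogen that holds H7; the other stays a bystander. If we count along N3, C8, C4, N5, N7 and H7, we have six atoms, and these are the six that make up the ring at the transition state.

What has to happen follows from the products, `N[C:8]([NH2:3])=[CH2:4]` and `[H]/[N:7]=[N:5]\N`. N3-H7 forms. N7-H7 breaks. C4-N5 breaks, and the molecule falls into two fragments. C4-C8 rises to a double bond, N5-N7 rises to a double bond, and C8-N3 drops to a single bond.

Now, what would one say with nothing but these drawings? The forecaster reasoned that N3 should take up a hydrogen readily. It thought that H7 should be given up easily because N7 sits on another nitrogen. The forecaster argued that C4-N5 would need a lot of stretching, and that the new carbon-carbon double bond would pay back only once C4 has flattened. It therefore expected the hydrogen shift to come ahead of the cleavage, with both changes still in a single stage over one saddle. The transition state was expected to be central. For the barrier, the forecaster thought that heteroatoms at both ends of the ring should help, while the costly nitrogen fragment and the lost amidine conjugation should push the other way.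

Before we walk the path, two conventions. On energies: unless something else is named, an energy here is an electronic energy at B3LYP-D3(BJ)/def2-SVP in the gas phase, and a barrier is counted from the minimum at the reactant end of the path. On the electronic bookkeeping: the charges are IAO charges and the bond orders are of Wiberg's kind, in the IAO basis.

We look at the start of the stretch, and in particular at where H7 stands between its two nitrogens: 2% into the stretch of the path in which the bonds change, the electronic energy at B3LYP-D3(BJ)/def2-SVP in the gas phase stands at 10.7 kcal/mol above the minimum at the reactant end of the path; N3-H7 is 1.85 Å long (bond order 0.07), N7-H7 is 1.03 Å long (0.85), C4-N5 is 1.49 Å long (0.96).

Next we go to the top of the profile and keep our eyes on the same three bonds. Where is the top? The transition state comes at 52% of the stretch of the path in which the bonds change. At that place, 52% into the stretch of the path in which the bonds change, the electronic energy at B3LYP-D3(BJ)/def2-SVP in the gas phase stands at 42.3 kcal/mol above the minimum at the reactant end of the path; N3-H7 is 1.10 Å long (bond order 0.71), N7-H7 is 1.72 Å long (0.20), C4-N5 is 1.74 Å long (0.63).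

What about the two bonds to H7? In the calculation, along the path N3-H7 and N7-H7 change together. For the carbon-nitrogen bond against the hydrogen shift, the blind forecast that N3-H7 would change before C4-N5 along the path holds: along the path N3-H7 changes before C4-N5.

How many stages does the profile have? The forecast that the path would run in one stage holds: the path runs in one stage.

On the position of the saddle, the forecast that the transition state would be central does not hold: judged by how far the bond changes have come, the transition state is late.

That leaves the height of the climb. The path's own top gives a barrier in electronic energy above the minimum at the reactant end of the path at B3LYP-D3(BJ)/def2-SVP in the gas phase that comes to 42.3 kcal/mol. A single-point energy on the same geometries yields a barrier in electronic energy above the minimum at the reactant end of the path at ωB97M-V/def2-TZVP//B3LYP-D3(BJ)/def2-SVP in the gas phase that comes to 51.8 kcal/mol. As for the number that was put on the whiteboard beforehand, the blind forecast of 33.0 kcal/mol for the barrier in electronic energy above the minimum at the reactant end of the path at B3LYP-D3(BJ)/def2-SVP in the gas phase lies 9.3 kcal/mol under the calculated value.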